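The hydrogen member is drawn as `C[N:6]([CH:9]=[O:1])[SiH:2](C)C>>C/[N:6]=[CH:9]/[O:1][SiH:2](C)C` and the propyl member as `CCC[C:9](=[O:1])[N:6](C)[SiH:2](C)C>>CCC/[C:9]([O:1][SiH:2](C)C)=[N:6]\C`. One class holds both reactions shown: taken from left to right as drawn, either one is a 1,3-shift of a silyl group from nitrogen to oxygen.

Both members share one reacting core of four labelled atoms: Si2, N6, C9 and O1. On the left-hand side of each reaction stands an amide in which N6 bears a methyl group, the carbonyl carbon C9 and a dimethylsilyl group bound through Si2, with O1 as the carbonyl oxygen. On the right-hand side of each stands an isomer of that amide, an open-chain silyl imidate. The Si2-O1 bond is new on the right-hand side, and the Si2-N6 bond is gone. C9-O1 drops to a single bond, and N6-C9 rises to a double bond. The one group that differs between the members stands on C9: a hydrogen atom in the hydrogen member, a propyl group in the propyl member. On both sides of each reaction it sits directly on C9, an atom whose bonds change, and C9 lies between N6 and O1. Between the group and Si2 lie C9 and N6 on the left-hand side, C9 and O1 on the right-hand side.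

A reaction energy is, for both members, the difference between the reactant and the product, each at its lowest located minimum, left-hand side subtracted from right-hand side; what is compared throughout is the reaction energy at B3LYP-D3(BJ)/def2-SVP in the gas phase; a difference of 1.0 kcal/mol or less is too close to call; above that, the lower reaction energy is the more negative or less positive one; structures are not part of the comparison: reactants and products are those of B3LYP-D3(BJ)/def2-SVP, and so are the harmonic frequencies; a molecule's zero-point-corrected energy takes in, beside the electronic energy, the energy that its harmonic vibrations keep at absolute zero. In electronic energy the hydrogen member shows a reaction energy of 4.7 kcal/mol, the propyl member one of 5.9 kcal/mol: a difference of 1.2 kcal/mol, and the hydrogen member lies lower. In the zero-point-corrected energy the reaction energy of the hydrogen member is 4.6 kcal/mol and that of the propyl member 5.6 kcal/mol: a difference of 1.0 kcal/mol, too close to call. Run the propyl member's reaction forwards and the hydrogen member's backwards, on paper: the energy of that exchange is the propyl member's reaction energy less the hydrogen member's. The hydrogen member's reaction energy shifts by -0.1 kcal/mol between electronic energy and the zero-point-corrected energy; the propyl member's shifts by -0.3 kcal/mol; the difference reads +1.2 kcal/mol in electronic energy and +1.0 kcal/mol in the zero-point-corrected energy and so changes by 0.2 kcal/mol. The count for this class covers 216 pairs built from 160 reactions: the median shift of a reaction energy is 0.4 kcal/mol in size, the median change of a difference 0.2 kcal/mol; eight in ten differences change by 0.3 kcal/mol or less; a lower member is named in electronic energy in 95 pairs; in the zero-point-corrected energy that member stays lower in 87, gives way in none, and the call is too close in 8; that count includes this pair. Looking ahead to the next pair of this class, take the difference as it stands in electronic energy and use that value in the zero-point-corrected energy: eight pairs out of ten stay within 0.3 kcal/mol; the ranking is kept in 87 of 95 ranked pairs; for a single reaction energy the median shift is 0.4 kcal/mol, two times the difference's 0.2 kcal/mol or more; the accuracy of the harmonic treatment is not what these counts test. Carried over unchanged, this pair's difference would be off by 0.2 kcal/mol, within the 0.3 kcal/mol allowed; and a ranking is possible in electronic energy (the hydrogen member lower) but not in the zero-point-corrected energy.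

How often such an estimate holds was counted on some computed cases of the class; for further cases it may hold less often.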